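`CC(=O)OC[n:8]1[n:3][c:2](-c2ccccc2)[o:9][c:7]1=O`

C2-O9 and N8-C7 have to break, both within the one ring of the reaction as drawn: `CC(=O)OC[n:8]1[n:3][c:2](-c2ccccc2)[o:9][c:7]1=O>>CC(=O)OC[N-:8][N+:3]#[C:2]c1ccccc1.O=[C:7]=[O:9]`. The step drawn here, read from left to right, is a loss of carbon dioxide from a 1,3,4-oxadiazol-2(3H)-one to a nitrile imine.

The reactant is a single molecule built on a five-membered ring, and the ring atoms run N8, N3, C2, O9, C7 and back to N8. C7 is the carbonyl carbon of the ring: it carries an oxygen outside the ring by a double bond, and its two ring neighbours are N8 and O9. C2 carries a phenyl ring and is joined to N3 by the ring's carbon-nitrogen double bond and to O9 by a single bond. N3 has no substituent; its two neighbours are N8 and C2. N8 carries the side chain, a methylene group whose other bond goes to the oxygen of an acetate ester.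

C2-O9 breaks and N8-C7 breaks, which opens the ring at two places and gives two molecules. No bond forms between atoms that are separate in the reactant, and no hydrogen moves. C7 leaves with O9 and its carbonyl oxygen as carbon dioxide, in which C7-O9 rises to a double bond. In the other product, an open chain, C2-N3 rises to a triple bond, N3 bears a formal positive charge and N8 a formal negative charge. The nitrogen-nitrogen bond stays in place. The phenyl ring, the methylene group and the ester group appear in that product as they stand in the reactant.

Gas phase, electronic energies, barriers from the reactant at its lowest located minimum; the geometries come from B3LYP-D3(BJ)/def2-SVP. +5.4 kcal/mol: by so much this step's barrier moves from B3LYP-D3(BJ)/def2-SVP, 51.3 kcal/mol, to ωB97M-V/def2-TZVP, 56.7 kcal/mol. Among the 54 steps of its class computed alike the median move is +5.6 kcal/mol; between +5.1 kcal/mol and +6.7 kcal/mol lie eight of ten: this step lies inside that span. Add the class's median to a barrier at B3LYP-D3(BJ)/def2-SVP: in eight of ten or more of these steps the sum lay within 1.1 kcal/mol of the barrier at ωB97M-V/def2-TZVP; on a next step of the class allow for as much. For this step the sum is 56.9 kcal/mol and the barrier at ωB97M-V/def2-TZVP 56.7 kcal/mol: 0.2 kcal/mol apart, within the allowance; with nothing added the two barriers lie 5.4 kcal/mol apart; this step is one of the 54 steps counted.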